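`C[O:9][C:4](=[C:7]=[NH:3])[C-:2]=[NH2+:8]`

Look first at the small ring in which everything happens: the reacting atoms O9, C4 and C7 form a ring of three atoms at the transition state. You can find these atoms in the reactant `C[O:9][C:4](=[C:7]=[NH:3])[C-:2]=[NH2+:8]`. There the methoxy oxygen O9 sits on C4, and C4 is the middle carbon of the chain. On one side C4 is joined to C7, which carries the imine nitrogen N3. On the other side it is joined to C2, which carries a formal negative charge and is bound to the positively charged nitrogen N8.

Now look at the product `[H]/[N:3]=[C:7](\[O:9]C)[C:4]#[C:2][NH2:8]`. The methoxy group has moved to the neighbouring carbon. So C7-O9 forms and O9-C4 breaks, and the oxygen keeps its methyl group throughout. The chain is redrawn around this shift. C4-C2 is a single bond in the reactant and a triple bond in the product, C4-C7 and C2-N8 each drop from a double to a single bond, and the formal charges on C2 and N8 are gone. The whole change is `C[O:9][C:4](=[C:7]=[NH:3])[C-:2]=[NH2+:8]>>[H]/[N:3]=[C:7](\[O:9]C)[C:4]#[C:2][NH2:8]`.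

What is open, then? You have one oxygen and two carbons that share it in turn. Does the oxygen let go of C4 while it takes hold of C7, or does one of these events run before the other? Where on the path does the transition state lie? And how high is the climb?

Two conventions before you walk along the path. For everything said about bonding, the bond orders are of Wiberg's kind, in the IAO basis and the charges are IAO charges. For the energies, what follows is electronic energy at B3LYP-D3(BJ)/def2-SVP in the gas phase wherever nothing else is named, with each barrier counted from the minimum at the reactant end of the path.

Start at the reactant end and watch the two distances from O9, one to each carbon. In the calculation, at 2% of the stretch of the path in which the bonds change the electronic energy at B3LYP-D3(BJ)/def2-SVP in the gas phase is 10.5 kcal/mol above the minimum at the reactant end of the path, with C7-O9 at 2.17 Å (bond order 0.08), O9-C4 at 1.45 Å (0.87).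

Keep your eye on the same two distances as you go on, and ask which of them is the one to move. As for the sequence, along the path O9-C4 changes before C7-O9. You can pin each bond to its own place on the path: O9-C4 reaches half of its change at 36% of the stretch of the path in which the bonds change, and C7-O9 reaches half of its change at 56% of that stretch.

Where is the top of the path among these marks? On the computed path, the transition state comes at 41% of that stretch. Is there a pause anywhere on the way, a resting place for the oxygen between its two carbons? The computed profile settles that: the path runs in one stage.

How high is the top? The saddle point stands for a barrier of 32.8 kcal/mol in electronic energy above the minimum at the reactant end of the path at B3LYP-D3(BJ)/def2-SVP in the gas phase. A single-point energy on the same geometry yields a barrier of 37.9 kcal/mol in electronic energy above the minimum at the reactant end of the path at ωB97M-V/def2-TZVP//B3LYP-D3(BJ)/def2-SVP in the gas phase.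

Now go over the top and on to the product end. Look once again at O9 and its two carbon neighbours, and at where the energy stands with respect to the start. Here the calculation finds that at 98% of the stretch of the path in which the bonds change the electronic energy at B3LYP-D3(BJ)/def2-SVP in the gas phase is 11.2 kcal/mol below the minimum at the reactant end of the path, with C7-O9 at 1.40 Å (bond order 0.94), O9-C4 at 2.25 Å (0.04).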